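Begin at the reactant end of the path, with both molecules as drawn. You have `Cl[C:2]#[N+:3][N-:4]c1ccccc1` on one side and `Clc1cccc([C:9]#[CH:6])c1` on the other, and the step as a whole reads `Cl[C:2]#[N+:3][N-:4]c1ccccc1.Clc1cccc([C:9]#[CH:6])c1>>Clc1cccc(-[c:9]2[n:4](-c3ccccc3)[n:3][c:2](Cl)[cH:6]2)c1`. The step drawn here, read from left to right, is a 1,3-dipolar cycloaddition of a nitrile imine to an alkyne.

Draw it with me, and take the first molecule atom by atom. C2 carries a chlorine and is drawn with a triple bond to N3. N3 bears the formal positive charge, and N4 bears the formal negative charge and a phenyl ring. Now the second molecule. C9 and C6 share a triple bond, C6 carries a hydrogen, and C9 carries a benzene ring with a chlorine on it.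

Next, read the product, `Clc1cccc(-[c:9]2[cH:6][c:2](Cl)[n:3][n:4]2-c2ccccc2)c1`. It holds a new ring of five atoms, and going round it you meet C9, N4, N3, C2 and C6. The phenyl ring stays on N4, the chlorine stays on C2, and the hydrogen stays on C6. Two bonds form: C2-C6 and N4-C9. The two triple bonds of the drawing are C2-N3 and C6-C9. Two things are open here, and you will meet each of them on the way.

A word on conventions. Unless something else is named, an energy here is an electronic energy at B3LYP-D3(BJ)/def2-SVP in the gas phase and a barrier is counted from the complex of the two partners. The bond orders are of Wiberg's kind, in the IAO basis and the charges are IAO charges.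

Keep your eye on two pairs of atoms, C2 with C6 and N4 with C9. In the calculation, at 1% of the stretch of the path in which the bonds change, the electronic energy at B3LYP-D3(BJ)/def2-SVP in the gas phase is 5.3 kcal/mol above the complex of the two partners, with C2-C6 at 2.54 Å (bond order 0.10), N4-C9 at 2.88 Å (0.05).

How high is the climb? The calculation gives a barrier that comes to 6.1 kcal/mol in electronic energy above the complex of the two partners at B3LYP-D3(BJ)/def2-SVP in the gas phase. Set beside it stands a barrier that comes to 9.6 kcal/mol in electronic energy above the complex of the two partners at ωB97M-V/def2-TZVP//B3LYP-D3(BJ)/def2-SVP in the gas phase.

Where does the transition state lie? By the computed bond orders, at the transition state the two forming bonds stand, on average, at 11% of their change in bond order; under 40% counts as early and over 60% as late, so it is early; the per cent of the stretch measures something else, the place on the way.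

Do the two new bonds change together or one after the other? Along the path N4-C9 lags behind C2-C6. For the figures, C2-C6 has made half of its change by 36% of the stretch of the path in which the bonds change, and N4-C9 has made half of its change by 67% of that stretch. The path runs in one stage.

Now go on along the stretch and look again at C2 with C6 and at N4 with C9. On the computed path, at 75% of the stretch of the path in which the bonds change, the electronic energy at B3LYP-D3(BJ)/def2-SVP in the gas phase is 46.7 kcal/mol below the complex of the two partners, with C2-C6 at 1.50 Å (bond order 1.10), N4-C9 at 1.91 Å (0.74). The point at 75% of that stretch is not the path's end: its energy stands 55.2 kcal/mol above the minimum at the product end of the path. Over the path you have a -101.9 kcal/mol reaction energy in electronic energy between the minima at the two ends of the path at B3LYP-D3(BJ)/def2-SVP in the gas phase.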